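The step as drawn is `O=C1CC[N+:9](=[CH2:5])[N-:4]1.c1cc([C:7]#[CH:2])co1>>O=C1CC[N:9]2[CH2:5][C:7](c3ccoc3)=[CH:2][N:4]12`. The methylene carbon C5 sits on the positively charged ring nitrogen N9, and the negatively charged N4 sits next to the ring carbonyl. On the other partner, C7 carries the furan ring and C2 is the open end of the alkyne, with its hydrogen. Bonds C5-C7 and N4-C2 form. C5-N9 drops to a single bond, and the triple bond C7-C2 is drawn double in the product. The product is drawn with two five-membered rings sharing the nitrogen-nitrogen bond. As drawn, from left to right, this step is a 1,3-dipolar cycloaddition of an azomethine imine to an alkyne.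

The forecaster reasoned that the ring carbonyl should steady the dipole. It thought the furyl group a weak donor that would activate the alkyne only modestly. The forecaster judged that lost conjugation in the dipole and distortion of the alkyne would cost energy. The forecaster expected some barrier in electronic energy all the same. The forecaster reasoned that two new single bonds would pay for the alkyne pi bond and the delocalized pi system of the dipole. It expected added conjugation in the product across the C7-C2 double bond, the furan and N4, and it expected the product to lie below the reactants.

Now for the calculation. Here the level is ωB97M-V/def2-TZVP//B3LYP-D3(BJ)/def2-SVP in the gas phase, energies are told in electronic energy and a barrier is measured from the separated molecules, save where something else is named. The calculation finds a barrier of 10.7 kcal/mol at ωB97M-V/def2-TZVP//B3LYP-D3(BJ)/def2-SVP in the gas phase, in electronic energy, above the separated molecules. As for the climb, the blind forecast of 17.0 kcal/mol for the barrier in electronic energy above the separated molecules at ωB97M-V/def2-TZVP//B3LYP-D3(BJ)/def2-SVP in the gas phase proved 6.3 kcal/mol too high.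

That is one number for this saddle point, and other kinds of energy give others. Counting zero-point energy, the same saddle point stands at a barrier of 11.9 kcal/mol at ωB97M-V/def2-TZVP//B3LYP-D3(BJ)/def2-SVP in the gas phase, in electronic energy with zero-point energy, above the separated molecules. Enthalpy comes next, with a barrier of 11.4 kcal/mol at ωB97M-V/def2-TZVP//B3LYP-D3(BJ)/def2-SVP in the gas phase, in enthalpy, above the separated molecules. Free energy then shows a barrier of 24.7 kcal/mol at ωB97M-V/def2-TZVP//B3LYP-D3(BJ)/def2-SVP in the gas phase, in free energy (harmonic, 1 atm), above the separated molecules. The treatment of low modes after Grimme gives each vibration an entropy between that of a harmonic oscillator and that of a free rotor, closer to the rotor the softer the vibration, while zero-point energy and enthalpy stay harmonic. With that treatment the calculation arrives at a barrier of 25.3 kcal/mol at ωB97M-V/def2-TZVP//B3LYP-D3(BJ)/def2-SVP in the gas phase, in free energy (low modes after Grimme, 1 atm), above the separated molecules. Changing the standard state gives a barrier of 22.8 kcal/mol at ωB97M-V/def2-TZVP//B3LYP-D3(BJ)/def2-SVP in the gas phase, in free energy (harmonic, 1 M), above the separated molecules. The same change on the low-mode treatment gives a barrier of 23.5 kcal/mol at ωB97M-V/def2-TZVP//B3LYP-D3(BJ)/def2-SVP in the gas phase, in free energy (low modes after Grimme, 1 M), above the separated molecules.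

Now for the choice of method. With the saddle point and the minima on both sides kept as optimised at B3LYP-D3(BJ)/def2-SVP, the barrier in electronic energy above the separated molecules in the gas phase comes to 6.7 kcal/mol at B3LYP-D3(BJ)/def2-SVP, 13.6 kcal/mol at B3LYP/6-31G(d), 11.0 kcal/mol at ωB97X-D/6-311+G(d,p), 12.8 kcal/mol at ωB97X-D/def2-TZVP and 10.7 kcal/mol at ωB97M-V/def2-TZVP. In electronic energy in the gas phase, the change from B3LYP-D3(BJ)/def2-SVP to B3LYP/6-31G(d)//B3LYP-D3(BJ)/def2-SVP raises the barrier, counted from the separated molecules, by 6.9 kcal/mol. Likewise, in electronic energy in the gas phase, the change from B3LYP-D3(BJ)/def2-SVP to ωB97X-D/6-311+G(d,p)//B3LYP-D3(BJ)/def2-SVP raises the barrier, counted from the separated molecules, by 4.3 kcal/mol. The last comparison runs the same way: in electronic energy in the gas phase, the change from B3LYP-D3(BJ)/def2-SVP to ωB97X-D/def2-TZVP//B3LYP-D3(BJ)/def2-SVP raises the barrier, counted from the separated molecules, by 6.1 kcal/mol.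

That leaves where the step leads. The step has a -59.6 kcal/mol reaction energy at ωB97M-V/def2-TZVP//B3LYP-D3(BJ)/def2-SVP in the gas phase, in electronic energy, between the separate, relaxed molecules of the two sides. The blind forecast of -46.0 kcal/mol for the reaction energy in electronic energy between the separate, relaxed molecules of the two sides at ωB97M-V/def2-TZVP//B3LYP-D3(BJ)/def2-SVP in the gas phase proved 13.6 kcal/mol too high. The path shows a -54.4 kcal/mol reaction energy at B3LYP-D3(BJ)/def2-SVP in the gas phase, in electronic energy, between the minima at the two ends of the path. The path ends with a -53.2 kcal/mol reaction energy at ωB97M-V/def2-TZVP//B3LYP-D3(BJ)/def2-SVP in the gas phase, in electronic energy, between the minima at the two ends of the path.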